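Look at the groups around the reacting atoms in `c1cc2c(c(CNC(N(c3cc(Cl)c(c(Cl)[c:6]3)Br)C[CH:7]=[CH2:5])=O)c[nH]2)cc1>>c12ccccc1c(CNC(N1c3cc(c(c([c:6]3[CH2:5][CH:7]C1)Cl)Br)Cl)=O)c[nH]2`. C6 is the radical carbon of the aryl ring. One ring neighbour of C6 bears a chlorine, and the other bears the urea nitrogen. That nitrogen also carries the allyl arm, which has C7 doubly bonded to the terminal carbon C5. What has to change? The C5-C6 bond forms, C5-C7 falls to a single bond, and the radical site moves to C7. As drawn, the step is a closure of a six-membered ring by an aryl radical onto an allyl group.

What would you expect from these structures alone? The forecaster reasoned that a very reactive aryl radical should give a strongly exothermic step with a small electronic barrier. It expected an early transition state. The forecaster argued that the short tether should cost something extra, because the allyl arm would have to swing into the ring plane. Freezing rotors should add to the free energy on top of that. The forming bond should be long in an early transition state, and the forecaster judged that the bent geometry might pull it slightly shorter.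

So how long is the forming bond? In the reactant you find C5-C7 at 1.32 Å at the path's reactant end. The saddle point shows a C5-C6 distance of 2.37 Å at the saddle, alongside a C5-C7 distance of 1.34 Å at the saddle. The product has a C5-C6 length of 1.51 Å at the product end and a C5-C7 distance of 1.49 Å at the path's product end. The blind forecast of 2.30 Å for C5-C6 at the saddle point came out 0.07 Å too short.

Now the energies, and here is what they refer to: values are gas-phase free energy (1 atm, 298 K, low modes after Grimme), counted from the minimum at the start of the path. The neural network potential OrbMol v2 provided energies and structures.

How high is the climb? The step has a barrier of 2.8 kcal/mol. The blind guess of 10.0 kcal/mol for the barrier was 7.2 kcal/mol too high. The path was traced from a single initial conformer.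

And where does the step finish? The calculation credits it with a -39.8 kcal/mol reaction energy, between the minima at either end. The potential imitates ωB97M-V in def2-TZVPD.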